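The forecaster could see the two structures, the bonds that change, the level of theory and the medium; no energy, length or charge of the calculation was open to it. The reader can start from the same point. The step as drawn is `CCOC(=O)[N-:8]/[N+:1](C)=[N:7]/C.CC(=O)[C:4]#[CH:3]>>CCOC(=O)[N:8]1[N:1](C)[N:7](C)[C:4](C(C)=O)=[CH:3]1`. As drawn, from left to right, this step is a 1,3-dipolar cycloaddition of an azimine to an alkyne. In this step, partner A is `CCOC(=O)[N-:8]/[N+:1](C)=[N:7]/C`, which bears N1, N7 and N8, and partner B is `[CH:3]#[C:4]C(C)=O`, which bears C3 and C4.

In partner A the three nitrogens form a chain. N8 carries the formal negative charge and an ethoxycarbonyl group, N1 carries the formal positive charge and a methyl group, and N7 carries a methyl group and is double-bonded to N1. In partner B the triple bond joins C3, which bears a hydrogen, to C4, which bears the acetyl group. Two new bonds form, N7-C4 and N8-C3, and a five-membered ring closes that holds N8, N1, N7, C4 and C3. The triple bond C4-C3 becomes a double bond, and N7-N1 drops to a single bond.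

The forecaster reasoned that N8 would still hold the excess charge despite the neighbouring carbonyl, and that C3 would be the electrophilic carbon of the alkyne. It reasoned that N7 would approach C4 as a consequence of ring closure, with no independent attraction of its own. It expected N8-C3 at the transition state to be considerably more advanced than N7-C4, with both bonds still long. The forecaster thought the nitrogen-nitrogen pi system should be weak and high-lying, and that the acetyl group should lower the acceptor orbital of the alkyne. The forecaster reasoned that much of the entropic cost would already be paid when the barrier is counted from the complex. The forecaster argued that two strong carbon-nitrogen bonds in place of a weak pi bond and part of a triple bond should make the step strongly downhill, and it concluded that the transition state would sit early on the path.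

The calculation can now speak to these points one at a time, and the height of the barrier comes first. What follows is free energy (low modes after Grimme, 1 atm) at ωB97M-V/def2-TZVP on geometries from B3LYP-D3(BJ)/def2-SVP in the gas phase wherever nothing else is named, with each barrier counted from the complex of the two partners. With the saddle point and the minima on both sides kept as optimised at B3LYP-D3(BJ)/def2-SVP, the barrier in free energy (low modes after Grimme, 1 atm) above the complex of the two partners in the gas phase comes to 11.6 kcal/mol at B3LYP-D3(BJ)/def2-SVP, 14.8 kcal/mol at M06-2X/6-311+G(d,p), 13.8 kcal/mol at M06-2X/6-31G(d), 15.4 kcal/mol at M06-2X/def2-TZVP and 15.2 kcal/mol at ωB97M-V/def2-TZVP. Against that final value, the blind forecast of 16.0 kcal/mol for the barrier in free energy (low modes after Grimme, 1 atm) above the complex of the two partners at ωB97M-V/def2-TZVP//B3LYP-D3(BJ)/def2-SVP in the gas phase came out 0.8 kcal/mol too high, which counts as a hit. For the step as drawn, the calculation has a reaction energy of -53.9 kcal/mol in free energy (low modes after Grimme, 1 atm) between the minima at the two ends of the path at ωB97M-V/def2-TZVP//B3LYP-D3(BJ)/def2-SVP in the gas phase.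

Two further energies describe the saddle point. The electronic distortion energy of partner A at B3LYP-D3(BJ)/def2-SVP in the gas phase, 8.6 kcal/mol, and that of partner B, 9.0 kcal/mol, are about the same. The contact itself brings an electronic interaction energy of -20.3 kcal/mol between the two distorted partners at the transition state at B3LYP-D3(BJ)/def2-SVP in the gas phase. The frontier orbitals of the two molecules enter with the HOMO of partner A at -6.4 eV at B3LYP-D3(BJ)/def2-SVP and the LUMO of partner B at -1.8 eV at B3LYP-D3(BJ)/def2-SVP. Of the two possible pairings, the gap from the HOMO of partner A to the LUMO of partner B at B3LYP-D3(BJ)/def2-SVP, 4.6 eV, is smaller than the gap from the HOMO of partner B to the LUMO of partner A at B3LYP-D3(BJ)/def2-SVP, 5.8 eV.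

Attention now moves to the two contacts that become the new ring bonds. The optimised structure has N7-C4 at 2.59 Å at the transition state, and the path ends with N7-C4 at 1.43 Å at the product end of the path. The blind forecast of 2.40 Å for N7-C4 at the transition state came out 0.19 Å too short. The other contact stands at N8-C3 at 1.89 Å, against N8-C3 at 1.39 Å at the product end of the path. The blind forecast of 2.05 Å for N8-C3 at the transition state came out 0.16 Å too long.

Turning from lengths to bonding, the charges are IAO charges and the bond orders are of Wiberg's kind, in the IAO basis, at B3LYP-D3(BJ)/def2-SVP. The bond order of N8-C3 at the transition state, 0.46, is larger than that of N7-C4, 0.18. Within the chain and the alkyne, the saddle point shows an N7-N1 bond order of 1.47 at the transition state, an N8-N1 bond order of 1.17 and a C4-C3 bond order of 2.37. Charge moves between the molecules as well: partner A has given up 0.18 e of charge at the transition state, and partner B has taken up 0.18 e of charge at the transition state. Along the path the bonds change in one stage, and along the path N8-C3 changes before N7-C4. N8-C3 has covered 40% of the way to its product bond order at the transition state, and N7-C4 has covered 16% of the way to its product bond order. On average the two forming bonds stand at 28% of their change in bond order. On the place of the saddle point along the path, the blind forecast that the transition state would be early holds: the saddle point is early.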